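On seeing `C/[N:6]=[C:7](\c1ccc(Cl)cc1)[N:2]=[N+:3]=[N-:4]>>C[n:6]1[c:7](-c2ccc(Cl)cc2)[n:2][n:3][n:4]1`, the forecaster thought that the open chain running from N6 to N4 would close into a ring. The step drawn here, read from left to right, is an azide-tetrazole ring closure.

What do the structures show at once? On the left, N6 carries a methyl group and is doubly bonded to C7. C7 also carries a para-chlorophenyl group and, through N2, the azide chain of N2, N3 and N4. On the right stands a five-membered ring that bears a methyl group and an aryl group on neighbouring ring atoms. Its atoms are N6, C7, N2, N3 and N4. One bond forms, N6-N4, and no bond is lost. The bonds N6-C7, C7-N2, N2-N3 and N3-N4 stay in the ring and change in order alone.

How high should the barrier be? The forecaster reasoned that the closure should be easy. It reasoned that the ring product would gain stabilization and that the azide terminus would be a good acceptor of the lone pair on N6. The forecaster thought that a rotation about C7-N2 would be all the chain needed to reach the closing geometry. The forecaster judged that the methyl group on N6 would raise the nucleophilicity of that lone pair slightly. The forecaster argued that the aryl group on C7 would make the azide a little more willing to accept the ring electrons.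

Where on the path should the saddle point lie, and how long should the new bond be there? The forecaster expected a strongly downhill closure to pull the transition state toward the reactant side. The transition state would then be early, and the forming N6-N4 distance should still be long.

What does the calculation find along the path? The path runs in one stage. The optimised saddle point has a single imaginary frequency of 283i cm-1.

How high is the top of that path? Barriers are counted from the minimum at the reactant end of the path; unless something else is named they are given in free energy (low modes after Grimme, 1 M), in the gas phase, at ωB97M-V/def2-TZVP//B3LYP-D3(BJ)/def2-SVP. The climb comes out as a barrier of 13.9 kcal/mol in free energy (low modes after Grimme, 1 M) above the minimum at the reactant end of the path at ωB97M-V/def2-TZVP//B3LYP-D3(BJ)/def2-SVP in the gas phase. The blind forecast of 16.0 kcal/mol for the barrier in free energy (low modes after Grimme, 1 M) above the minimum at the reactant end of the path at ωB97M-V/def2-TZVP//B3LYP-D3(BJ)/def2-SVP in the gas phase came out 2.1 kcal/mol too high. The step then closes with a reaction energy in free energy (low modes after Grimme, 1 M) between the minima at the two ends of the path at ωB97M-V/def2-TZVP//B3LYP-D3(BJ)/def2-SVP in the gas phase that comes to -20.9 kcal/mol.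

How long is the new bond at the top? The optimised structure there has an N6-N4 distance of 2.19 Å at the transition state. The forecast of 2.05 Å for N6-N4 came out 0.14 Å too short, which counts as a hit. The product structure has an N6-N4 distance of 1.35 Å at the product end of the path.

What do the two joining atoms carry? The bond orders are of Wiberg's kind, in the IAO basis and the charges are IAO charges, at B3LYP-D3(BJ)/def2-SVP. For the atom with the methyl group, the calculation has N6 with a charge of -0.32 e at the reactant end of the path and N6 with a charge of -0.25 e at the transition state. For the atom at the end of the azide chain, it has N4 with a charge of -0.13 e at the reactant end of the path and N4 with a charge of -0.08 e at the transition state.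

How far have the bonds come at the top of the path? The saddle point holds N6-N4 with a bond order of 0.32 and C7-N2 with a bond order of 1.08. Beside them it holds N6-C7 with a bond order of 1.73 and N3-N4 with a bond order of 2.21. N6-N4 has covered 23% of the way to its product bond order. The blind forecast that the transition state would be early holds: the saddle point is early.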